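Two bonds have to be made in `[CH:4]#[N+:3][S-:9].C[C:7](C)=[CH:8]c1c(F)c(F)c(F)c(F)c1F>>C[C:7]1(C)[CH:4]=[N:3][S:9][C@@H:8]1c1c(F)c(F)c(F)c(F)c1F`: C4-C7 forms between the carbon end of the three-atom reactant and the alkene carbon that bears the methyl groups, and S9-C8 forms between the sulfur end of that reactant and the other alkene carbon. As drawn, no bond breaks outright: C7-C8, a double bond in the alkene, drops to a single bond, and C4-N3, a triple bond in the three-atom reactant, is drawn as a double bond in the product. That reactant is a chain of carbon, nitrogen and sulfur. Its C4 bears one hydrogen, its central N3 carries a formal positive charge, and its terminal S9 carries a formal negative charge. In the alkene, C7 bears two methyl groups, while C8 bears one hydrogen and a pentafluorophenyl ring, attached directly through a ring carbon flanked by two fluorine-bearing carbons. The product contains a new ring of five atoms, with nitrogen and sulfur as neighbours and both formal charges gone. C7 now has four carbon neighbours, C4 bears its hydrogen beside the new bond to C7, C8 is a stereocentre bearing sulfur, and S9 is a neutral ring sulfur.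

We have computed 41 reactions of this reaction's class ourselves and counted them into a card (a summary in numbers, counted over reactions of one class); as drawn, each of them is a 1,3-dipolar cycloaddition of a nitrile sulfide to an alkene; without exception they pair a nitrile sulfide with a trisubstituted alkene; they have 13 to 18 non-hydrogen atoms in all. All energies here are electronic, at ωB97M-V/def2-TZVP//B3LYP-D3(BJ)/def2-SVP in the gas phase, and a barrier is measured from the separated molecules. Half of the card's barriers lie under 9.8 kcal/mol, half over it; the middle eight tenths reach from 6.9 kcal/mol to 12.0 kcal/mol. Tried on its own members, each left out in turn, the median of the others misses the calculated barrier by 1.8 kcal/mol on the mean; 49% of these estimates lie within two kcal/mol. The card's estimate for this reaction, made without it, comes to 9.6 kcal/mol. Computed, this reaction's barrier comes to 11.8 kcal/mol. Among the card's barriers this one lies inside the span that holds eight of ten. The estimate came out 2.2 kcal/mol too low, a miss about as large as the card's mean error of 1.8 kcal/mol. At the saddle point, eight of ten of the card's reactions show C4-C7 at 2.19 Å to 2.26 Å; estimate 2.21 Å, calculation 2.19 Å; eight of ten of the card's reactions show S9-C8 at 2.79 Å to 3.00 Å; estimate 2.87 Å, calculation 2.89 Å.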